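Study note on the groups as drawn, read straight from the structures: `Clc1cccc([N+:9]([CH-:3][CH:1]=[CH2:4])=[CH2:6])c1>>Clc1cccc([N:9]2[CH:3]=[CH:1][CH2:4][CH2:6]2)c1`. As drawn, from left to right, this step is a 1,5-electrocyclisation of a C-vinyl azomethine ylide. On the reactant side, N9 carries a formal plus charge and a chlorophenyl group, with the chlorine meta to N9. N9 is double-bonded to C6, a methylene end with only its two hydrogens. The other neighbour of N9 is C3, a carbon with one hydrogen, a formal minus charge and a vinyl group. That vinyl group is made of C1 and C4, and C4 is a second methylene end with only its two hydrogens. The product has no formal charges. It is a five-membered ring of one nitrogen and four carbons, with the chlorophenyl group on the nitrogen. In ring order the atoms are N9, C3, C1, C4 and C6. C6-C4 is the one new bond, and it joins the two methylene ends. No bond is gone from the drawing. C1-C4 drops to a single bond, and N9-C6 drops to a single bond. C3-C1 rises to a double bond, which leaves that double bond in the ring with C3 attached to N9. The comparison is of electronic energies in the gas phase; the geometries come from B3LYP-D3(BJ)/def2-SVP and stay the same at both levels; each reaction energy is taken between the reactant and the product, each at its lowest located minimum. This step's reaction energy reads -43.9 kcal/mol at B3LYP-D3(BJ)/def2-SVP and -40.9 kcal/mol at B3LYP-D3(BJ)/def2-TZVP; that is a shift of +3.0 kcal/mol. For this class (124 counted steps), the median shift is +2.9 kcal/mol, with eight of ten between +2.3 kcal/mol and +3.9 kcal/mol; among those counted, this step lies inside that span. For a further step of this class, the reaction energy at B3LYP-D3(BJ)/def2-TZVP is estimated as the one at B3LYP-D3(BJ)/def2-SVP plus 2.9 kcal/mol, usually to within 1.0 kcal/mol, as far as that span reaches from the median; the margin is on the shift between the two levels alone, not on how accurate either level is. This step by the rule: -43.9 kcal/mol plus 2.9 kcal/mol comes to -41.0 kcal/mol; the calculation at B3LYP-D3(BJ)/def2-TZVP has -40.9 kcal/mol, a gap of 0.1 kcal/mol, inside the margin.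

How often such an estimate holds was counted on some computed cases of the class; for further cases it may hold less often.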